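The isobutyl member is drawn as `CC(C)C/[CH:6]=[CH:8]/[CH2:4][SiH:9](C)C>>CC(C)C[C@H:6]([CH:8]=[CH2:4])[SiH:9](C)C`, and the fluoro member as `C[SiH:9](C)[CH2:4]/[CH:8]=[CH:6]/F>>C[SiH:9](C)[C@H:6](F)[CH:8]=[CH2:4]`. The two reactions drawn here belong to one class: read from left to right, each is a 1,3-silyl shift of an allylsilane.

The single change between the two structures sits on C6: the isobutyl member carries an isobutyl group there, the fluoro member a fluorine atom. The rest of the two reactants is drawn alike. Each reactant is an open chain in which a dimethylsilyl group, its silicon atom Si9 bearing one hydrogen and two methyl groups, is attached to the methylene carbon C4. C4 is bonded to C8, and C8 is joined by a trans double bond to C6, which also bears one hydrogen. In both reactions the silicon atom passes from one end of this three-carbon unit to the other: Si9-C6 forms and Si9-C4 breaks. C4-C8 rises to a double bond, and C8-C6 drops to a single bond. The varied group stands directly on C6, an atom that gains a bond to silicon, and two bonds away from C4, the carbon that gives up silicon. Each product ends in a vinyl unit made of C8 and C4. Its C6 holds Si9, C8, one hydrogen and the varied group, and is a stereocentre, drawn as one enantiomer.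

One set of geometries, from B3LYP-D3(BJ)/def2-SVP, serves both kinds of energy, and the harmonic frequencies come from there too; the two barriers have the same kind of zero: the reactant at its lowest located minimum; gaps of 1.0 kcal/mol or less are left uncalled; the barriers are given at B3LYP-D3(BJ)/def2-SVP, in the gas phase, all of them; zero-point-corrected means that the zero-point energy of the harmonic vibrations is added to the electronic energy. In electronic energy one finds a barrier of 51.3 kcal/mol for the isobutyl member and of 56.0 kcal/mol for the fluoro member: the two lie 4.7 kcal/mol apart, and the isobutyl member has the lower barrier. For the isobutyl member the barrier in the zero-point-corrected energy is 50.2 kcal/mol, for the fluoro member it is 54.6 kcal/mol, a gap of 4.4 kcal/mol with the isobutyl member as the lower. Going from electronic energy to the zero-point-corrected energy, the barrier of the isobutyl member moves by -1.1 kcal/mol, that of the fluoro member by -1.4 kcal/mol: the gap (the fluoro member's barrier less the isobutyl member's) goes from +4.7 kcal/mol to +4.4 kcal/mol and so moves by 0.3 kcal/mol. Among 245 counted pairs that 186 reactions of the class form, a gap moves by 0.1 kcal/mol in the median where a barrier moves by 1.0 kcal/mol (sizes alone), and by 0.2 kcal/mol or less in eight pairs of ten; among the 158 pairs with a called gap in electronic energy the order is the same in the zero-point-corrected energy for 152, the other way round for none and too close to call for 6; this pair is one of those counted. When a further pair of the class is taken up, carry the gap over from electronic energy to the zero-point-corrected energy unchanged and allow 0.2 kcal/mol, which covers eight cases of ten; a single barrier is another matter: its median move, 1.0 kcal/mol, is at least twice the gap's, 0.1 kcal/mol; what is counted is what the change of the kind of energy does to a pair's gap, not the error of the harmonic treatment. Worked on this pair: a move of 0.3 kcal/mol, beyond the allowance of 0.2 kcal/mol; the pair's order holds: the isobutyl member has the lower barrier in electronic energy and in the zero-point-corrected energy.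

How often such an estimate holds was counted on some computed cases of the class; for further cases it may hold less often.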